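The forecaster thought of a new ring on seeing this drawing: `C/[N+:3]([CH2-:4])=[CH:6]/c1ccc(F)cc1.FC[C:7]#[CH:2]>>C[N:3]1[CH2:4][CH:2]=[C:7](CF)[C@@H:6]1c1ccc(F)cc1`. As drawn, from left to right, this step is a 1,3-dipolar cycloaddition of an azomethine ylide to an alkyne. Partner A is `[CH2-:4]/[N+:3](C)=[CH:6]\c1ccc(F)cc1`, which bears N3, C4 and C6, and partner B is `[CH:2]#[C:7]CF`, which bears C2 and C7. Two bonds form, C6-C7 and C4-C2, and the product holds a ring of five atoms: N3, C4, C2, C7 and C6. C4 is a methylene end, C6 bears the aryl group, and C7 bears the fluoromethyl group.

How high should the climb be? The forecaster pictured partner A as a high-lying dipole and partner B as only mildly activated by its fluoromethyl group. It reasoned that the filled orbital of partner A should meet the empty orbital of partner B in a strong pairing. The forecaster argued that this pairing should ease the climb, and that the bending of both linear ends should keep the barrier from vanishing.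

Which forming bond should be the shorter one? The forecaster reasoned that C4 should be the most exposed and most nucleophilic end of partner A. It reasoned that the fluoromethyl group should enlarge the coefficient on C2, the open end of partner B. C4-C2 should therefore lead, and the groups on C6 and C7 should make the C6-C7 contact lag. The forecaster guessed a separate length for each of the two.

Where on the path should the transition state lie? The forecaster reasoned that a strongly exothermic step should reach its transition state long before the product geometry. It concluded that the transition state should be early, with long forming bonds.

What kind of path does the calculation find? The saddle point has a single imaginary frequency of 304i cm-1. Along the path the bonds change in one stage.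

How high is the climb? Unless something else is named, an energy here is an electronic energy at M06-2X/def2-TZVP on geometries from B3LYP-D3(BJ)/def2-SVP in the gas phase and a barrier is counted from the separated molecules. For the step as a whole, the calculation gives a reaction energy of -83.5 kcal/mol in electronic energy between the separate, relaxed molecules of the two sides at M06-2X/def2-TZVP//B3LYP-D3(BJ)/def2-SVP in the gas phase. The climb to the saddle point comes out as a barrier of 7.0 kcal/mol in electronic energy above the complex of the two partners at M06-2X/def2-TZVP//B3LYP-D3(BJ)/def2-SVP in the gas phase. Next comes a barrier of 0.0 kcal/mol in electronic energy above the separated molecules at M06-2X/def2-TZVP//B3LYP-D3(BJ)/def2-SVP in the gas phase. The blind forecast of 9.0 kcal/mol for the barrier in electronic energy above the separated molecules at M06-2X/def2-TZVP//B3LYP-D3(BJ)/def2-SVP in the gas phase proved 9.0 kcal/mol too high.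

What does reaching the saddle point cost each partner, and what comes back? The electronic distortion energy of partner A at B3LYP-D3(BJ)/def2-SVP in the gas phase, 5.8 kcal/mol, and that of partner B, 6.1 kcal/mol, are about the same. Against that cost stands an electronic interaction energy of -15.1 kcal/mol between the two distorted partners at the transition state at B3LYP-D3(BJ)/def2-SVP in the gas phase.

Which pair of frontier orbitals lies closer? The gap from the HOMO of partner A to the LUMO of partner B at B3LYP-D3(BJ)/def2-SVP, 4.5 eV, is smaller than the gap from the HOMO of partner B to the LUMO of partner A at B3LYP-D3(BJ)/def2-SVP, 6.7 eV.

How long are the forming bonds at the saddle point? The optimised structure has C6-C7 at 2.65 Å at the transition state. The forecast of 2.40 Å for C6-C7 proved 0.25 Å too short. The other contact comes to C4-C2 at 2.35 Å. The forecast of 2.25 Å for C4-C2 proved 0.10 Å too short, which counts as a hit. For scale, the finished ring has C6-C7 at 1.52 Å at the product end of the path and C4-C2 at 1.50 Å.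

Charges and bond orders remain. Charges are IAO charges and bond orders are Wiberg bond orders in the IAO basis, at B3LYP-D3(BJ)/def2-SVP. Charge passes between the partners: partner A has given up 0.14 e of charge at the transition state, and partner B has taken up 0.14 e of charge at the transition state.

How far have the bonds come? The forming bonds stand as C6-C7 with a bond order of 0.16 at the transition state and C4-C2 with a bond order of 0.25. Among the bonds of the two partners, the structure shows C6-N3 with a bond order of 1.29, C7-C2 with a bond order of 2.61 and C4-N3 with a bond order of 1.34. C6-C7 has made 15% of its change in bond order, and C4-C2 has made 23% of its change in bond order. The two forming bonds have made 19% of their change in bond order on average. The blind forecast that the transition state would be early holds: this is an early transition state.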